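At the reacting atoms of `c1n[cH:1][n:6][n:2][cH:9]1.COB(OC)[C:3]#[CH:5]>>COB(OC)[c:3]1[cH:1]nc[cH:9][cH:5]1.[N:2]#[N:6]`, the alkyne carbon C3 bears a dimethoxyboryl group and its partner C5 bears a hydrogen, while the ring carbons C1 and C9 each bear a hydrogen. As drawn, from left to right, this step is a Diels-Alder reaction of a triazine or pyridazine with an alkyne in which dinitrogen leaves in the same kinetic step. From the saddle point the path followed at this level leads down to the aromatic ring and dinitrogen and passes the bicyclic adduct's geometry without stopping at a minimum. The molecule `c1[cH:9][n:2][n:6][cH:1]n1` is a six-membered ring of three carbons and three nitrogens, with N2 and N6 bonded to each other. C1 lies between N6 and the third ring nitrogen, and C9 lies between N2 and the remaining ring carbon. The molecule `[CH:5]#[C:3]B(OC)OC` is a terminal alkyne with C3 and C5 joined by the triple bond. C9-C5 and C1-C3 form, and these two new bonds join the alkyne to the ring. C9-N2 and N6-C1 break, which frees N2 and N6 as `[N:2]#[N:6]`, and N2-N6 becomes the triple bond of that molecule. C5-C3 changes from a triple bond to a bond of the new six-membered ring in `COB(OC)[c:3]1[cH:5][cH:9]cn[cH:1]1`. In that ring, C3 stands between C1 and C5, and C1 is bonded to the one ring nitrogen. All barriers rest on electronic energies from B3LYP-D3(BJ)/def2-SVP; each barrier stands above the separated molecules; the structures are the gas-phase ones throughout, and a solvent model is laid on them in single-point calculations. This step's barrier stands at 18.1 kcal/mol in a conductor-like polarizable continuum model of acetonitrile and at 18.5 kcal/mol in the SMD (solvation model based on density) continuum model of acetonitrile; that makes a shift of +0.4 kcal/mol. Among the steps counted for the class, 208 in all, this change of model moves the barrier by +0.9 kcal/mol in the median; +0.4 kcal/mol to +1.4 kcal/mol covers eight of ten steps; this step is one of the counted; it lies at the lower edge of that span. Should a further step of the class come up, the barrier in the SMD model of acetonitrile is estimated as the one in the conductor-like model of acetonitrile plus 0.9 kcal/mol; the margin on that is 0.5 kcal/mol (so far does the span reach from its median); that margin is on the change of model alone; with 0.5 kcal/mol of margin on 0.9 kcal/mol, eight cases of ten share the sign of the shift, while its size runs from +0.4 kcal/mol to +1.4 kcal/mol. Worked through for this step, 18.1 kcal/mol plus 0.9 kcal/mol equals 19.0 kcal/mol, and the calculation in the SMD model of acetonitrile has 18.5 kcal/mol, and that leaves 0.5 kcal/mol, inside the margin; had nothing been added, only 0.4 kcal/mol would lie between the two: this step is served better without the rule.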